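Start with the groups on and around the reacting atoms in `CC(=O)[C@@:9](C)([CH2:1][CH:2]=[CH2:4])[CH:6]=[CH2:5]`. C9 is a quaternary carbon. It carries four different things: an acetyl group, a methyl group, the allyl arm that begins at the methylene C1, and the vinyl group that begins at C6. The allyl arm runs from C1 through C2 to the terminal methylene C4. The vinyl group runs from C6 to the terminal methylene C5. Neither C4 nor C5 bears anything but hydrogen.

The product is `CC(=O)/[C:9](C)=[CH:6]\[CH2:5][CH2:4][CH:2]=[CH2:1]`. Reading one drawing against the other gives the list of changes. C4-C5 forms between the two terminal methylene carbons. C1-C9 breaks, which frees the allyl arm from the quaternary centre. C2-C1 rises to a double bond and C9-C6 rises to a double bond, while C4-C2 drops to a single bond and C6-C5 drops to a single bond. In the product the new double bond at C9 sits next to the acetyl carbonyl, and C1 has become a terminal methylene. The six reacting atoms make up a ring of six at the transition state, and the optimised geometry there is a chair, with the acetyl carbonyl s-cis to the developing C9-C6 double bond.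

Three things are open. Where on the path does the transition state lie? How do the lengths of C4-C5 and C1-C9 stand at the top? How high is the climb?

Two conventions are needed to follow the path. On the energies, barriers are counted from the minimum at the reactant end of the path; unless something else is named they are given in electronic energy, in the gas phase, at B3LYP-D3(BJ)/def2-SVP. On the bonds, the bond orders are of Wiberg's kind, in the IAO basis and the charges are IAO charges.

The place to look is the top of the profile, at the gap between the terminal methylene carbons and at the link from the allyl arm to the quaternary centre. There, 51% into the stretch of the path in which the bonds change, the electronic energy at B3LYP-D3(BJ)/def2-SVP in the gas phase stands at 25.7 kcal/mol above the minimum at the reactant end of the path; C4-C5 is 2.21 Å long (bond order 0.37), C1-C9 is 2.14 Å long (0.42). As for the position of that saddle point, judged by how far the bond changes have come, the transition state is central. On the way the six changes are spread over the path, along the path the bonds change in one stage. Each of the two bonds also has its own midpoint: C1-C9 reaches half of its change at 47% of the stretch of the path in which the bonds change, and C4-C5 reaches half of its change at 58% of that stretch.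

That leaves the height. From the path itself comes a barrier in electronic energy above the minimum at the reactant end of the path at B3LYP-D3(BJ)/def2-SVP in the gas phase that comes to 25.7 kcal/mol. Single-point energies on the same geometries yield a barrier in electronic energy above the minimum at the reactant end of the path at ωB97M-V/def2-TZVP//B3LYP-D3(BJ)/def2-SVP in the gas phase that comes to 34.1 kcal/mol.

What remains is the product end, where the thing to check is the distance between C1 and the former quaternary centre C9, and the length of the link between C4 and C5. Close to the end of the stretch, 97% into the stretch of the path in which the bonds change, the electronic energy at B3LYP-D3(BJ)/def2-SVP in the gas phase stands at 5.0 kcal/mol above the minimum at the reactant end of the path; C4-C5 is 1.62 Å long (bond order 0.91), C1-C9 is 2.57 Å long (0.05).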